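In `ClC(Cl)(Cl)[C:5]([O:8][C@H:2](c1ccccc1)[CH:1]=[CH2:4])=[NH:9]`, C5 carries a trichloromethyl group, a double bond to N9, which bears one hydrogen, and a single bond to O8. O8 links C5 to C2, a stereocentre that carries one hydrogen, a phenyl group and a vinyl group made up of C1 and C4, with C4 as its terminal methylene end. The product is `ClC(Cl)(Cl)[C:5](=[O:8])[NH:9][CH2:4]/[CH:1]=[CH:2]\c1ccccc1`. The step drawn here, read from left to right, is a [3,3]-sigmatropic rearrangement of an allylic imidate to an amide (the Overman type). The atoms C2, C1 and C4 make up a three-carbon unit, with the oxygen on one end and the unsubstituted methylene carbon on the other. N9-C4 forms at that methylene end, and O8-C2 breaks at the opposite end. On the nitrogen and oxygen side, C5-O8 rises to a double bond and gives the carbonyl group of the amide, while N9-C5 drops to a single bond. Within the three-carbon unit, C2-C1 rises to a double bond and C1-C4 drops to a single bond. In the product, N9 bears one hydrogen and links C5 to C4, and C4 is a methylene carbon with two hydrogens. C2 is a doubly bonded carbon with one hydrogen and the phenyl group, and the double bond is drawn cis, with the phenyl group and C4 on the same side. At the saddle point the six reacting atoms form a ring, in the chair form. Every barrier here is an electronic energy at B3LYP-D3(BJ)/def2-SVP; barriers are heights above the reactant at its lowest located minimum; every structure stays as optimised in the gas phase; a solvent model changes the energy alone. This step's barrier stands at 28.4 kcal/mol in the gas phase and at 26.0 kcal/mol in a conductor-like polarizable continuum model of acetonitrile; the shift with the change of medium is -2.4 kcal/mol. Taking the 395 counted steps of the class together, this change of medium moves the barrier by -1.9 kcal/mol in the median; -3.3 kcal/mol to -0.4 kcal/mol covers eight of ten steps; this step, itself counted, lies within that span. As for a further step of this class, the barrier in the conductor-like model of acetonitrile is estimated as the one in the gas phase less 1.9 kcal/mol, plus or minus 1.5 kcal/mol (so far does the span reach from its median); the margin is as wide as the shift scatters in the class and says nothing of a model's accuracy; more than half of the median shift is margin here (1.5 kcal/mol of 1.9 kcal/mol): the direction carries to a further step, the size much less so. Taking this step as the case, 28.4 kcal/mol less 1.9 kcal/mol is 26.5 kcal/mol, and the calculation in the conductor-like model of acetonitrile has 26.0 kcal/mol, so that 0.5 kcal/mol lies between the two, inside the margin; had nothing been taken off, 2.4 kcal/mol would lie between the two. With the geometries unchanged, a better level, ωB97M-V/def2-TZVP, gives this step a gas-phase barrier of 35.8 kcal/mol.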